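`[H]/N=[CH:6]/[NH:5][C:9](N)=[C:8](C)C`

Student: If I swap the hydrogen on N5 for an amino group, what happens to the barrier of this shift, and what does each transition state look like?

Tutor: Read the drawings before anything else. The hydrogen member is `[H]/N=[CH:6]/[NH:5][C:9](N)=[C:8](C)C`, and it gives `[H]/N=[CH:6]/[C:8](C)(C)/[C:9](N)=[N:5]/[H]`. The amino member is `[H]/N=[CH:6]/[N:5](N)[C:9](N)=[C:8](C)C`, and it gives `[H]/N=[CH:6]/[C:8](C)(C)/[C:9](N)=[N:5]/N`. In both reactants N5 is bonded to C6, the carbon of the formimine group, and to C9, which bears an amino group and is doubly bonded to C8. C8 carries two methyl groups. Between reactant and product N5-C6 breaks and C8-C6 forms. N5-C9 rises to a double bond, and C9-C8 drops to a single bond. The reacting atoms N5, C6, C8 and C9 form a ring of four atoms at the transition state. The varied group sits on N5 itself, an atom that gives up one bond.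

What would one say from the structures alone? A forecaster reasoned that the lone pair on N5 is shared with both neighbouring fragments in the reactant, and that this sharing would be given up at the saddle point. It reasoned that an amino group on N5 would put two nitrogen lone pairs side by side, and that this should leave the reactant less stabilised. The forecaster thought the same group would donate into the developing imine at N5. It therefore expected the amino member to have the advantage, by a clear margin.

Now the energies need a convention: what follows is electronic energy at B3LYP-D3/TZVP in the gas phase wherever nothing else is named, with each barrier counted from the reactant as the data set optimised it on its own. The energies are the RGD1 data set's own, at B3LYP-D3/TZVP; the set assigned each saddle point to its reaction with a trained classifier and reports no path followed from any of them at a DFT level; bond orders and charges are ours, at B3LYP-D3(BJ)/def2-SVP on the data set's geometries. On which member has the advantage: the blind forecast that the amino member would have the lower barrier holds: the barrier in electronic energy at B3LYP-D3/TZVP in the gas phase (above the reactant as the data set optimised it on its own) for the hydrogen member, 50.8 kcal/mol, is higher than that for the amino member, 40.9 kcal/mol. The calculation gives the difference directly: the barrier in electronic energy at B3LYP-D3/TZVP in the gas phase (above the reactant as the data set optimised it on its own) of the amino member lies 9.9 kcal/mol below that of the hydrogen member. On the size of that gap: the blind forecast of 3.0 kcal/mol for the gap by which the amino member would lie below the other, both barriers taken in electronic energy at B3LYP-D3/TZVP in the gas phase (above the reactant as the data set optimised it on its own), came out 6.9 kcal/mol too small.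

Next, each transition state. A word on the quantities: the bond orders are of Wiberg's kind, in the IAO basis and the charges are IAO charges, at B3LYP-D3(BJ)/def2-SVP on the data set's geometries. The group stands on N5. The bond to ask about is N5-C6: the share of its change in bond order that N5-C6 has made at the transition state of the hydrogen member, 31%, and that at the transition state of the amino member, 29%, are about the same. Then the new carbon-carbon bond: the share of its change in bond order that C8-C6 has made at the transition state of the hydrogen member, 62%, is larger than that at the transition state of the amino member, 56%. Within each member, at the transition state of the hydrogen member, N5-C6 is less advanced than C8-C6, and C8-C6 is further along than N5-C6 at the transition state of the amino member. As for position, the transition state is central in both members.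

What charge sits on the substituted atom? The calculation finds that the charge on N5 at the transition state of the amino member, -0.04 e, is more positive than that at the transition state of the hydrogen member, -0.28 e. On the two carbons that join, the hydrogen member shows 0.12 e on C6 at the transition state of the hydrogen member and -0.09 e on C8. The amino member shows 0.10 e on C6 at the transition state of the amino member and -0.11 e on C8.

That leaves the product side, where the calculation finds that the reaction energy in electronic energy at B3LYP-D3/TZVP in the gas phase (between the molecules of the two sides, each as the data set optimised it on its own) for the amino member, -5.0 kcal/mol, is lower than that for the hydrogen member, -1.7 kcal/mol.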